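I read the groups off the drawing: `C[N+:3](=[CH2:2])[N-:8]C(=O)C(F)(F)F.CC/[CH:1]=[CH:5]/C>>CC[C@@H:1]1[N:8](C(=O)C(F)(F)F)[N:3](C)[CH2:2][C@H:5]1C`. C2 is a methylene end, doubly bonded to N3. N3 carries a methyl group and the positive charge. N8 carries the negative charge and a trifluoroacetyl group. On the alkene, C1 bears an ethyl group and C5 bears a methyl group. No other group sits on these alkene carbons.

As drawn, from left to right, this step is a 1,3-dipolar cycloaddition of an azomethine imine to an alkene.

Two bonds form: C2-C5 and N8-C1. C2-N3 drops to a single bond. C5-C1 drops to a single bond. The product is a five-membered ring.

How high should the climb be from these structures? The forecaster reasoned that the trifluoroacetyl group would draw the negative charge into the carbonyl. It reasoned that this would leave the dipole stabilised and less nucleophilic at N8. The forecaster thought the alkene would carry no acceptor group, and it judged C2 to be the electrophilic end. The forecaster concluded that these features should make the step hard. And the energy of the whole step? The forecaster reasoned that two new sigma bonds should repay the lost pi bonding. It expected the stabilised dipole to temper that gain.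

I fix my convention before any energy: here the level is ωB97M-V/def2-TZVP//B3LYP-D3(BJ)/def2-SVP in the gas phase, energies are told in electronic energy and a barrier is measured from the separated molecules, save where something else is named. The calculation finds a barrier that comes to 11.4 kcal/mol above the separated molecules, in electronic energy at ωB97M-V/def2-TZVP//B3LYP-D3(BJ)/def2-SVP in the gas phase. The blind forecast of 24.0 kcal/mol for the barrier in electronic energy above the separated molecules at ωB97M-V/def2-TZVP//B3LYP-D3(BJ)/def2-SVP in the gas phase turned out 12.6 kcal/mol too high.

I commit to that saddle point and change the kind of energy, one term at a time. Zero-point energy gives a barrier that comes to 12.9 kcal/mol above the separated molecules, in electronic energy with zero-point energy at ωB97M-V/def2-TZVP//B3LYP-D3(BJ)/def2-SVP in the gas phase. Enthalpy gives a barrier that comes to 12.4 kcal/mol above the separated molecules, in enthalpy at ωB97M-V/def2-TZVP//B3LYP-D3(BJ)/def2-SVP in the gas phase. Free energy brings a barrier that comes to 26.7 kcal/mol above the separated molecules, in free energy (harmonic, 1 atm) at ωB97M-V/def2-TZVP//B3LYP-D3(BJ)/def2-SVP in the gas phase. The low-mode treatment gives a barrier that comes to 27.2 kcal/mol above the separated molecules, in free energy (low modes after Grimme, 1 atm) at ωB97M-V/def2-TZVP//B3LYP-D3(BJ)/def2-SVP in the gas phase.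

A standard state is the reference concentration at which each dissolved molecule is counted in a free energy. I switch to the molar one. The harmonic free energy now shows a barrier that comes to 24.8 kcal/mol above the separated molecules, in free energy (harmonic, 1 M) at ωB97M-V/def2-TZVP//B3LYP-D3(BJ)/def2-SVP in the gas phase. The low-mode free energy shows a barrier that comes to 25.3 kcal/mol above the separated molecules, in free energy (low modes after Grimme, 1 M) at ωB97M-V/def2-TZVP//B3LYP-D3(BJ)/def2-SVP in the gas phase.

Now I move the zero and go back to bare electronic energy. The new count gives a barrier that comes to 13.1 kcal/mol above the complex of the two partners, in electronic energy at ωB97M-V/def2-TZVP//B3LYP-D3(BJ)/def2-SVP in the gas phase. On that zero, the molar free energy gives a barrier that comes to 16.8 kcal/mol above the complex of the two partners, in free energy (harmonic, 1 M) at ωB97M-V/def2-TZVP//B3LYP-D3(BJ)/def2-SVP in the gas phase.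

Where does the step lead? The path ends with a reaction energy of -39.4 kcal/mol between the minima at the two ends of the path, in electronic energy at ωB97M-V/def2-TZVP//B3LYP-D3(BJ)/def2-SVP in the gas phase. The geometry method gives a reaction energy of -35.5 kcal/mol between the minima at the two ends of the path, in electronic energy at B3LYP-D3(BJ)/def2-SVP in the gas phase. The other count gives a reaction energy of -48.3 kcal/mol between the separate, relaxed molecules of the two sides, in electronic energy at ωB97M-V/def2-TZVP//B3LYP-D3(BJ)/def2-SVP in the gas phase. The blind forecast of -30.0 kcal/mol for the reaction energy in electronic energy between the separate, relaxed molecules of the two sides at ωB97M-V/def2-TZVP//B3LYP-D3(BJ)/def2-SVP in the gas phase turned out 18.3 kcal/mol too high.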